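`C[C:1]#[N+:10][CH-:5]/[CH:7]=[C:4](/c1ccccc1Cl)[CH3:8]`

The bond H8-C8 has to break and the bond H8-C1 has to form, as the drawn reaction shows: `C[C:1]#[N+:10][CH-:5]/[CH:7]=[C:4](/c1ccccc1Cl)[CH3:8]>>C/[CH:1]=[N:10]/[CH:5]=[CH:7]\[C:4](c1ccccc1Cl)=[CH2:8]`.

As drawn, from left to right, this step is a [1,6] shift of hydrogen from a methyl group, cis to the dipole on the far carbon of the vinyl group, to the nitrile carbon of a C-vinyl nitrile ylide, giving a 2-azatriene.

C8 is the methyl carbon on C4, and C4 also carries a chlorophenyl ring. C1 carries the other methyl group and is joined to N10. H8 has to cross from C8 to C1, with C4, C7, C5 and N10 lying between them. The chain changes its bonds in the same step: C8-C4 rises to a double bond, C4-C7 drops to a single bond, C7-C5 rises to a double bond and C1-N10 drops from a triple to a double bond.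

How stretched are the two bonds to H8 at the saddle point? Does one of them run ahead of the other? And where between the two ends does the saddle point lie?

The charges are IAO charges and the bond orders are of Wiberg's kind, in the IAO basis, at B3LYP-D3(BJ)/def2-SVP. H8 starts out with H8-C8 at 1.10 Å at the reactant end of the path, and the optimised saddle point has lengths of 1.42 Å for H8-C1 and 1.30 Å for H8-C8 at the transition state. The two bonds to H8 stand there with H8-C8 with a bond order of 0.53 and H8-C1 with a bond order of 0.40. H8-C8 stands at 44% of its change in bond order, and H8-C1 stands at 43% of its change in bond order. At the transition state, H8-C8 and H8-C1 are about equally far along. The saddle point is central, and along the path the bonds change in one stage.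

What has happened along the chain by then? The saddle point has C8-C4 with a bond order of 1.24 at the transition state, C4-C7 with a bond order of 1.48 and C7-C5 with a bond order of 1.33.

Does H8 pick up charge as it crosses? The calculation puts 0.13 e on H8 at the reactant end of the path and 0.13 e on H8 at the transition state.

That leaves the practical questions: how high is the climb, and where does the step end? Unless something else is named, an energy here is an electronic energy at ωB97M-V/def2-TZVP on geometries from B3LYP-D3(BJ)/def2-SVP in the gas phase and a barrier is counted from the reactant at its lowest located minimum. The calculation gives a 14.2 kcal/mol barrier in electronic energy above the reactant at its lowest located minimum at ωB97M-V/def2-TZVP//B3LYP-D3(BJ)/def2-SVP in the gas phase. The step ends with a -26.6 kcal/mol reaction energy in electronic energy between the reactant and the product, each at its lowest located minimum at ωB97M-V/def2-TZVP//B3LYP-D3(BJ)/def2-SVP in the gas phase.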